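The forecaster thought of a six-membered ring as soon as it saw the structures. I start from the same place. The reactant is `C=C(/N=N/N)C(N)N`, and with its labels it reads `C=[C:3](/[N:7]=[N:1]/N)[CH:8](N)[NH2:5]`. I trace the ring: H5, N5, C8, C3, N7, N1, and back to H5. Six atoms. That is read straight off the drawing.

Now the bonds. N1-H5 forms. N5-H5 breaks. C8-C3 breaks, and the molecule falls into two fragments, `[H]/[N:5]=[CH:8]\N` and `C=[C:3]=[N:7][NH:1]N`. In the drawing, C8-N5 rises to a double bond and C3-N7 rises to a double bond, while N7-N1 drops to a single bond. I commit to that bookkeeping and move on.

What did the forecaster make of it? The forecaster reasoned that the hydrogen would hop from one nitrogen to the other while the carbon-carbon bond opened in the same event. It thought that the second amino group on C8 would support the growing imine. It reasoned that the hydrogen transfer should carry some proton-like character, and that this should ease the climb. It also argued that a carbon-carbon single bond would have to be given up and a cumulene built, so the climb was expected to stay costly all the same. For the geometry, the forecaster pictured the hydrogen roughly midway between its two nitrogens, with the forming contact expected to be the more stretched of the two. It judged that the transition state would be central.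

Now I ask what the saddle point looks like. The calculation gives lengths of 1.38 Å for N1-H5 and 1.20 Å for N5-H5 and 2.40 Å for C8-C3 at the transition state. I need reference points for the hydrogen. The calculation puts N5-H5 at 1.02 Å at the reactant end of the path, and it puts N1-H5 at 1.03 Å at the product end of the path. For the carbon-carbon bond the calculation starts from C8-C3 at 1.54 Å at the reactant end of the path.

Lengths alone do not tell me how much bonding is left. A note on terms: the bond orders are of Wiberg's kind, in the IAO basis and the charges are IAO charges, at B3LYP-D3(BJ)/def2-SVP. The calculation finds N1-H5 with a bond order of 0.37 at the transition state and N5-H5 with a bond order of 0.54. The carbon-carbon bond comes next, and the calculation finds C8-C3 with a bond order of 0.20. In terms of progress, C8-C3 stands at 80% of its change in bond order. For the two bonds to hydrogen, at the transition state, N5-H5 and N1-H5 are about equally far along. Over the whole set, on average the three forming and breaking bonds stand at 56% of their change in bond order at the transition state.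

Which motion carries the system over the top? The calculation finds a single imaginary frequency of 1044i cm-1. In that mode, of the stretching of the three forming and breaking bonds in the imaginary mode, N1-H5 makes up 56%. Beside it, of the stretching of the three forming and breaking bonds in the imaginary mode, C8-C3 makes up 2%. As for the course of the path, along the path the bonds change in one stage.

Now I need the height. The convention comes before any number: energies are given in electronic energy at ωB97M-V/def2-TZVP//B3LYP-D3(BJ)/def2-SVP in the gas phase, unless something else is named, and a barrier is counted from the minimum at the reactant end of the path. According to the calculation, on this one geometry the barrier in electronic energy above the minimum at the reactant end of the path in the gas phase comes to 45.9 kcal/mol at B3LYP-D3(BJ)/def2-SVP, 53.9 kcal/mol at M06-2X/def2-TZVP and 55.7 kcal/mol at ωB97M-V/def2-TZVP. For the far side of the path the calculation gives a reaction energy of 28.0 kcal/mol in electronic energy between the minima at the two ends of the path at ωB97M-V/def2-TZVP//B3LYP-D3(BJ)/def2-SVP in the gas phase.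

I go through the items one at a time. On the position of the saddle point: the blind forecast that the transition state would be central holds: this is a central transition state. On the forming bond: the blind forecast of 1.30 Å for N1-H5 at the transition state came out 0.08 Å too short, which counts as a hit. On the breaking bond to hydrogen: the forecast of 1.25 Å for N5-H5 came out 0.05 Å too long, which counts as a hit. On the barrier: the blind forecast of 33.0 kcal/mol for the barrier in electronic energy above the minimum at the reactant end of the path at ωB97M-V/def2-TZVP//B3LYP-D3(BJ)/def2-SVP in the gas phase came out 22.7 kcal/mol too low.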